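Notes to self on what "the barrier" means for this cycloaddition. Start with the drawings. The diene `[CH:8]1=[CH:1]C[CH:4]=[CH:2]1` is a five-membered ring whose reacting ends, C1 and C4, are both joined to the ring's one methylene carbon. The other partner, `O=C/[CH:7]=[CH:3]/C(F)(F)F`, has the formyl group on C7 and the trifluoromethyl group on C3, trans across the C7-C3 double bond. C1-C7 forms and C4-C3 forms, C7-C3, C8-C1 and C4-C2 each drop to a single bond, and C8-C2 rises to a double bond. The product is `O=C[C@H]1[C@H](C(F)(F)F)[C@H]2C=C[C@@H]1C2`. At the transition state the reacting atoms form a ring of six, endo, with the enal s-cis.

The forecaster reasoned that both groups on the alkene pull electrons away and ease the pairing with the diene. It thought the formyl group was the stronger helper, and it expected the trifluoromethyl group to help less and to cost something at C4-C3. For the reaction energy the forecaster argued that trading two pi bonds for two sigma bonds should release a lot of energy, and it expected the trifluoromethyl group to trim that release slightly.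

Convention before any number: barriers are counted from the separated molecules; unless something else is named they are given in electronic energy, in the gas phase, at ωB97M-V/def2-TZVP//B3LYP-D3(BJ)/def2-SVP. On that footing the saddle point stands for a 9.7 kcal/mol barrier in electronic energy above the separated molecules at ωB97M-V/def2-TZVP//B3LYP-D3(BJ)/def2-SVP in the gas phase. On the height, the blind forecast of 14.5 kcal/mol for the barrier in electronic energy above the separated molecules at ωB97M-V/def2-TZVP//B3LYP-D3(BJ)/def2-SVP in the gas phase came out 4.8 kcal/mol too high. The overall change comes out as a -33.8 kcal/mol reaction energy in electronic energy between the separate, relaxed molecules of the two sides at ωB97M-V/def2-TZVP//B3LYP-D3(BJ)/def2-SVP in the gas phase. The blind forecast of -32.0 kcal/mol for the reaction energy in electronic energy between the separate, relaxed molecules of the two sides at ωB97M-V/def2-TZVP//B3LYP-D3(BJ)/def2-SVP in the gas phase came out 1.8 kcal/mol too high, which counts as a hit.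

Now walk through the kinds of energy, same saddle point throughout. With vibrations in their ground state included, I get an 11.8 kcal/mol barrier in electronic energy with zero-point energy above the separated molecules at ωB97M-V/def2-TZVP//B3LYP-D3(BJ)/def2-SVP in the gas phase. Thermal terms next give a 10.9 kcal/mol barrier in enthalpy above the separated molecules at ωB97M-V/def2-TZVP//B3LYP-D3(BJ)/def2-SVP in the gas phase. The free energy of activation is the free-energy difference between the transition state and the chosen starting point, which is the quantity that enters a rate expression. Here it is a 25.1 kcal/mol barrier in free energy (harmonic, 1 atm) above the separated molecules at ωB97M-V/def2-TZVP//B3LYP-D3(BJ)/def2-SVP in the gas phase. Treating the soft vibrations differently yields a 25.4 kcal/mol barrier in free energy (low modes after Grimme, 1 atm) above the separated molecules at ωB97M-V/def2-TZVP//B3LYP-D3(BJ)/def2-SVP in the gas phase. Changing the standard state of the harmonic value leaves a 23.3 kcal/mol barrier in free energy (harmonic, 1 M) above the separated molecules at ωB97M-V/def2-TZVP//B3LYP-D3(BJ)/def2-SVP in the gas phase.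

Last question: from where do I count? The two partners can form a complex ahead of the saddle point, and that is a second legitimate starting point. Counting from it, the calculation has a 14.7 kcal/mol barrier in electronic energy above the complex of the two partners at ωB97M-V/def2-TZVP//B3LYP-D3(BJ)/def2-SVP in the gas phase. The free-energy version from the same start is an 18.2 kcal/mol barrier in free energy (harmonic, 1 M) above the complex of the two partners at ωB97M-V/def2-TZVP//B3LYP-D3(BJ)/def2-SVP in the gas phase. At the level of the geometries, counted from the complex of the two partners the barrier in electronic energy at B3LYP-D3(BJ)/def2-SVP in the gas phase is 8.1 kcal/mol higher than counted from the separated molecules. Keep basis-set superposition in mind: with a double-zeta basis, partners that sit close use each other's basis functions, so the complex and the saddle point both come out a few kcal/mol too low relative to the separated molecules.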